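In `Fc1cs[c:4]([N:5]=[N+:1]=[N-:9])[n:6]1>>Fc1cs[c:4]2[n:5][n:1][n:9][n:6]12`, which bonds have to be made and broken, beginning with N6-N9?

As drawn, from left to right, this step is an azide-tetrazole ring closure. Let us take the bonds one at a time, reading the two drawings side by side. N6-N9 is the one new bond: N9, the end nitrogen of the azide chain, becomes bonded to the ring nitrogen N6. As drawn, nothing is broken; every bond on the left still stands on the right, and three of them change their drawn order. C4-N6 is double in the reactant and drops to a single bond. C4-N5 is single in the reactant and rises to a double bond. N5-N1 is double in the reactant and drops to a single bond. The molecule on the left is a thiazole ring in which C4, the carbon next to sulfur, carries the azide chain N5, N1, N9, and a fluorine stands on the ring carbon beside N6. The molecule on the right is neutral at every atom: the formal positive charge on N1 and the formal negative charge on N9 are gone. Its new five-membered ring, built from C4, N5, N1, N9 and N6, holds four nitrogens and shares the C4-N6 bond with the thiazole ring.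

The class is one in which one molecule becomes another; geometries, harmonic frequencies and energies are all computed at B3LYP-D3(BJ)/def2-SVP in the gas phase; for both reaction energies the reactant side's energy is taken off the product side's: a difference between the reactant and the product, each at its lowest located minimum; free energies are for ideal gases at 298.15 K, each species at 1 atm. The correction of this step is +1.9 kcal/mol: its reaction energy is 13.7 kcal/mol in electronic energy and 15.6 kcal/mol in free energy. By itself the entropy term is +1.7 kcal/mol: no molecule is gained or lost, so little free motion is traded for vibration or back; beside the entropy term stands +0.2 kcal/mol of zero-point energy and thermal enthalpy. Class aside, over 14,077 computed steps in which one molecule becomes another, none larger than 26 non-hydrogen atoms, the median correction is 0.0 kcal/mol, four in five from -1.7 kcal/mol to +2.8 kcal/mol; where no class is known, nothing is added to the electronic reaction energy; keep a margin of 2.8 kcal/mol. For the 401 steps counted in this class alone the correction has a median of +2.2 kcal/mol and spans +1.9 kcal/mol to +2.7 kcal/mol in four cases of five; the step told here stands at the lower end of that range. The finer rule puts the reaction energy in free energy of a further step of the class at its electronic reaction energy plus 2.2 kcal/mol, margin 0.5 kcal/mol, that range's farthest reach from its median; neither margin says how accurate a reaction energy is at this level: each measures the spread of the correction. On this step the coarser rule adds nothing: 13.7 kcal/mol against 15.6 kcal/mol computed, 1.9 kcal/mol apart, inside the coarser rule's margin of 2.8 kcal/mol. The class's rule on this step: 13.7 kcal/mol plus 2.2 kcal/mol gives 15.9 kcal/mol, 0.3 kcal/mol from the computed 15.6 kcal/mol, inside the class's margin of 0.5 kcal/mol; of the two the class's rule lands nearer.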